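How high is the barrier when this ruthenium hydride meets this bridged ketone? Here is the step, with the ketone written first and the metal complex behind it: `CC1(C)O[C@@]2(C)CC[C:2](=[O:1])[C@@H]1O2.[RuH2:3]<-1<-2(<-[P](CC[NH:4]2CC[P]1(C)C)(C)C)<-[C-]#[O+]>>CC1(C)O[C@@]2(C)CC[C@@H:2]([O-:1])[C@@H]1O2.[RuH+:3]<-1<-2(<-[P](C)(CC[NH:4]2CC[P]1(C)C)C)<-[C-]#[O+]`. OrbMol v2 (a neural network potential) yielded both energies and geometries. What sits on the metal? In the starting complex Ru3 carries carbon monoxide and an amine pincer with two dimethylphosphino arms, and the hydride H3 is bonded there too. N4 is bonded to Ru3 and also bears its own hydrogen, H4. In the drawing an arrow marks a bond for which the ligand gives both electrons. The ketone is a bicycle with an oxygen bridge, methyl groups on the ring carbons away from the carbonyl, and O1 bonded to C2. Which atoms move? By the drawing, C2-H3 forms while Ru3-H3 breaks. What happens here is a hydride transfer from ruthenium to a carbonyl carbon, which gives an ion pair. The end of the drawing gives C2 a fixed configuration, puts the negative charge on O1 and leaves the positive charge on Ru3.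

The drawing leaves some matters open. Do the partners begin apart? At the start the two molecules form a single complex. Where does H3 finish? At the end H3 still bridges to Ru3, a contact that is not drawn. What becomes of H4? H4 stays on N4, and at the end it holds O1 in an ion pair, and its own move was not followed. What can we say about the shape along the way? No bond lengths are given for the start and the end, as too few were checked. The saddle point is where the picture lies. C2-H3 is 1.61 Å at the saddle point, and at the transition state Ru3-H3 comes to 1.76 Å. The angle Ru3-H3-C2 is 142° in the transition structure. O1-C2 is 1.25 Å in the transition structure. On the nitrogen side, N4-H4 comes to 1.03 Å in the transition structure, and O1···H4 is 1.92 Å at the saddle. The angle N4-H4-O1 measures 148° in the transition state. At the saddle point Ru3-N4 stands at 2.18 Å.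

Which energies go with these shapes? OrbMol v2 was fitted to ωB97M-V/def2-TZVPD, and a small network trained at that level on like steps corrected the electronic energies. The electronic energies hold no zero-point energy, while a hydrogen moves in this step. Barriers count from the first minimum, as gas-phase electronic energy. From there the step takes a climb of 8.8 kcal/mol to the saddle point. Just one starting arrangement and conformer of the partners was followed. Counted from the start, the final form is 7.1 kcal/mol higher. The second minimum sits behind a barrier that comes to 1.7 kcal/mol for the way back. One barrier of the step, forward or back, lies near the error of the method.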